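Note to self, starting from the atoms as drawn. The small molecule is methanol, `[CH3:6][OH:5]`: one carbon, C6, carries three hydrogens and the oxygen O5. H6 is one of those three hydrogens, and H5 is the hydrogen on O5. The other molecule is an imine, `C[C:3](C)=[N:7]c1cccc(C#N)c1`. Its carbon C3 bears two methyl groups, carries no hydrogen and is double-bonded to N7. N7 carries no hydrogen either; its other substituent is a benzene ring, with a cyano group meta to the ring carbon attached to N7. Both molecules are neutral as drawn, with no formal charge on any atom.

With the labels on, the reaction reads `[CH3:6][OH:5].C[C:3](C)=[N:7]c1cccc(C#N)c1>>[CH2:6]=[O:5].C[CH:3](C)[NH:7]c1cccc(C#N)c1`.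

As drawn, from left to right, this step is an uncatalysed transfer of two hydrogens from an alcohol to an imine.

The two hydrogens have separate origins and destinations. H6 starts on carbon and ends on carbon: H6-C6 breaks and H6-C3 forms. H5 starts on oxygen and ends on nitrogen: O5-H5 breaks and H5-N7 forms. Two further bonds change order without breaking: C6-O5 rises to a double bond, and C3-N7 drops to a single bond. One product is formaldehyde, `[CH2:6]=[O:5]`, whose new feature is the double bond between C6 and O5. The other is the secondary amine `C[CH:3](C)[NH:7]c1cccc(C#N)c1`, in which C3 now bears a hydrogen beside its two methyl groups and N7 bears a hydrogen beside C3 and the ring. The benzene ring, the cyano group, the two methyl groups and the two remaining hydrogens on C6 stand outside the list of changing bonds.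

In this class two molecules meet at the saddle point; level, geometries and harmonic frequencies: B3LYP-D3(BJ)/def2-SVP, gas phase; both barriers count from the separated molecules.

Vibrations keep half a quantum each even at absolute zero: the zero-point energy; its change on the way to the saddle point goes into the barrier.

19.3 kcal/mol in electronic energy, 18.6 kcal/mol with zero-point energy: a correction of -0.7 kcal/mol.

Over 76 counted reactions of the class: a median of -1.3 kcal/mol, -2.0 kcal/mol to -0.7 kcal/mol for four in five.

Taking 1.3 kcal/mol off the electronic barrier of each of these reactions gave the one with zero-point energy to within 0.7 kcal/mol in at least four cases in five: the margin to keep.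

19.3 kcal/mol less 1.3 kcal/mol leaves 18.0 kcal/mol; computed: 18.6 kcal/mol; the gap, 0.6 kcal/mol, lies inside the margin. This step's electronic barrier is better taken from ωB97M-V/def2-TZVP, which on the same geometries gives 31.0 kcal/mol.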